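In `C/[N:9]=[C:4](\C)[C:1](N)=[C:8](C)C` every atom of the reacting chain carries a group or a neighbour worth naming. N9 bears a methyl group and is doubly bonded to C4. C4 bears a methyl group of its own and is singly bonded to C1. C1 bears the amino group and is doubly bonded to C8, and C8 bears two methyl groups. So the chain N9, C4, C1, C8 has a double bond at each end and a single bond in the middle.

What does the step do to that chain? It is drawn as `C/[N:9]=[C:4](\C)[C:1](N)=[C:8](C)C>>C[N:9]1[C:8](C)(C)[C:1](N)=[C:4]1C`. The two ends of the chain, N9 and C8, are joined. C8-N9 forms. C1-C8 drops to a single bond, C4-N9 drops to a single bond, and C1-C4 rises to a double bond. No bond breaks. The drawn ring holds N9, C8, C1 and C4, which makes it a four-membered ring. The amino group stays on C1, and all four methyl groups stay on their atoms.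

What should such a closure cost? The forecaster reasoned that closing an open chain into a four-membered ring should be uphill by nature. It reasoned that the conjugation of the amino group with the imine would be lost on closing, but that premise is mistaken: the amino group is conjugated with the C1-C8 double bond and only cross-conjugated with the imine. The forecaster expected the methyl groups on N9 and C8 to add to the cost of bringing these two ends together. It expected these costs to fix the height of the barrier.

Where on the path should the crest lie? The forecaster concluded that the step should be clearly endothermic and that the transition state should be late.

In how many stages should the path run? The forecaster thought a single pericyclic bond formation should govern the step, so the path would run in one stage with no intermediate.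

Now the calculation can take over. Energies are given in electronic energy at B3LYP-D3(BJ)/def2-SVP in the gas phase, unless something else is named, and a barrier is counted from the minimum at the reactant end of the path. Bond orders are Wiberg bond orders in the IAO basis. The bond to watch along the path is the new one between C8 and N9. At 50% of the stretch of the path in which the bonds change the electronic energy at B3LYP-D3(BJ)/def2-SVP in the gas phase is 38.2 kcal/mol above the minimum at the reactant end of the path, with C8-N9 at 2.21 Å (bond order 0.36).

Where, then, is the crest? The transition state lies at 60% of the stretch of the path in which the bonds change. For the new bond itself, C8-N9 is half changed at 59% of that stretch. The blind forecast that the transition state would be late does not hold: judged by how far the bond changes have come, the transition state is central.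

How high is the crest? The climb to the transition state is a barrier in electronic energy above the minimum at the reactant end of the path at B3LYP-D3(BJ)/def2-SVP in the gas phase that comes to 39.5 kcal/mol. Beside it stands a barrier in electronic energy above the minimum at the reactant end of the path at ωB97M-V/def2-TZVP//B3LYP-D3(BJ)/def2-SVP in the gas phase that comes to 41.3 kcal/mol. For the height of the crest, the blind forecast of 39.0 kcal/mol for the barrier in electronic energy above the minimum at the reactant end of the path at B3LYP-D3(BJ)/def2-SVP in the gas phase was 0.5 kcal/mol too low, which counts as a hit.

How many stages does the path show? The blind forecast that the path would run in one stage holds: along the path the bonds change in one stage.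

What remains to look at is the same bond on the other side of the crest. At 98% of the stretch of the path in which the bonds change the electronic energy at B3LYP-D3(BJ)/def2-SVP in the gas phase is 23.5 kcal/mol above the minimum at the reactant end of the path, with C8-N9 at 1.61 Å (bond order 0.88). At 98% of that stretch the path is not yet at its end: the energy there lies 12.4 kcal/mol above the minimum at the product end of the path. The step carries a reaction energy of 11.1 kcal/mol in electronic energy between the minima at the two ends of the path at B3LYP-D3(BJ)/def2-SVP in the gas phase.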